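Methoxy member: `CC[C:1]#[N+:2][N-:7]c1ccccc1.CO[C:3]#[CH:6]>>CC[c:1]1[n:2][n:7](-c2ccccc2)[c:3](OC)[cH:6]1`. Methyl member: `CC[C:1]#[N+:2][N-:7]c1ccccc1.C[C:3]#[CH:6]>>CC[c:1]1[n:2][n:7](-c2ccccc2)[c:3](C)[cH:6]1`. Taken from left to right as drawn, the one reaction is a 1,3-dipolar cycloaddition of a nitrile imine to an alkyne and so is the other.

One swap separates the two: the group on C3 is a methoxy group in the methoxy member and a methyl group in the methyl member. The rest of my notes on the drawing goes for both members.

Left-hand side: two separate molecules. One is the nitrile imine, a chain C1, N2, N7 with an ethyl group on C1 and a phenyl group on N7. C1-N2 is drawn as a triple bond, with a formal plus on N2 and a formal minus on N7. The other is the alkyne, with C6-C3 drawn as a triple bond, a hydrogen on C6 and the varied group on C3. In the methoxy member the group's oxygen is the atom attached to C3; in the methyl member it is the group's carbon.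

Right-hand side: one neutral molecule with a five-membered ring. The ring runs C1, N2, N7, C3, C6 and back to C1.

New on the right: C1-C6 and N7-C3, the two bonds that form. As drawn, neither reaction breaks a bond outright. The triple bonds in C1-N2 and C6-C3 are gone, both atom pairs now being joined within the ring, and the formal charges on N2 and N7 are gone too.

Position of the varied group, on both sides: directly on C3, an atom whose bonds change. C3 is one end of N7-C3. The group is next to C6, one end of C1-C6. In the ring, C1 and N2 each lie two bonds away from C3.

Reactants and products keep their gas-phase structures, and the solvent model is applied to these in a single-point calculation; only the medium changes; the reaction energies stay electronic and at B3LYP-D3(BJ)/def2-SVP; two reaction energies within 1.0 kcal/mol of each other are too close to call; otherwise the more negative one is named as the lower; for both members the reaction energy is taken between the separate, relaxed molecules of the two sides, right-hand side less left-hand side.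

The methoxy member's reaction energy in the gas phase amounts to -113.4 kcal/mol, the methyl member's to -104.1 kcal/mol: the methoxy member is lower in reaction energy by 9.3 kcal/mol.

The reaction energies in a conductor-like polarizable continuum model of toluene are -111.3 kcal/mol (the methoxy member) and -102.3 kcal/mol (the methyl member); the two differ by 9.0 kcal/mol, with the methoxy member the lower.

On paper, the methyl member's reaction forwards and the methoxy member's backwards add up to an exchange, whose energy is the methyl member's reaction energy less the methoxy member's.

As the medium changes, the methoxy member's reaction energy shifts by +2.1 kcal/mol, the methyl member's by +1.8 kcal/mol; the difference reads +9.3 kcal/mol in the gas phase and +9.0 kcal/mol in the conductor-like model of toluene and so changes by 0.3 kcal/mol.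

In this class, where 114 pairs of 136 reactions are counted, 0.3 kcal/mol is the median size of a difference's change, 0.8 kcal/mol that of a reaction energy's shift; in eight pairs out of ten the change is 0.7 kcal/mol or less; a lower member can be named in the gas phase in 87 pairs: in the conductor-like model of toluene the same member is lower in 83, the other in none, and the call is too close in 4; this pair was itself counted.

Given a further pair from this class, take the difference as it stands in the gas phase and use that value in the conductor-like model of toluene: eight pairs out of ten stay within 0.7 kcal/mol; in 83 of the 87 ranked pairs the lower member stays the same; for a single reaction energy the median shift is 0.8 kcal/mol, two times the difference's 0.3 kcal/mol or more; the accuracy of the continuum model is not what these counts test.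

This pair's own difference changes by 0.3 kcal/mol between the two settings, within the rule's 0.7 kcal/mol; in the gas phase as in the conductor-like model of toluene, the lower reaction energy belongs to the methoxy member.

How often such an estimate holds was counted on some computed cases of the class; for further cases it may hold less often.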